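Two bonds have to be made in `O=[C:6]=[CH:3]Cl.O=[C:1]=[CH:7]Br>>O=[C:6]1[C@@H:3](Cl)[C:1](=O)[C@H:7]1Br`: C3-C1 and C6-C7. No bond has to be broken outright. C3-C6 drops to a single bond, and C7-C1 drops to a single bond.

Which atom carries what? The first molecule is chloroketene: C6 carries the oxygen by a double bond and is double-bonded to C3, and C3 carries chlorine and hydrogen. The second molecule is bromoketene: C1 carries the oxygen by a double bond and is double-bonded to C7, and C7 carries bromine and hydrogen.

How do the two molecules join? Each new bond runs from the halogen-bearing carbon of one molecule to the carbonyl carbon of the other. C3, with its chlorine, is joined to C1, and C7, with its bromine, is joined to C6. The bonds to chlorine, to bromine and to hydrogen stay as drawn.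

What does the product look like? Its ring has four carbons. Going round it from C6 one meets C3, then C1, then C7, and C7 is joined to C6, so the ring closes. C6 and C1 are ketone carbons in the product, each bonded to C3 and to C7 and not to each other. Each of them has two double bonds in the reactants and one in the product, and that one is the double bond to oxygen. C3 and C7 each have one double bond in the reactants and four single bonds in the product, and the drawing fixes the configuration at both.

How high is the saddle point that lies between these structures?

Each number in a solvent rests on single points at the gas-phase geometries, in electronic energy at B3LYP-D3(BJ)/def2-SVP, and is set against the gas phase; the barrier is counted from the complex of the two partners; up to 0.5 kcal/mol counts as about the same. For this step the calculation finds a barrier of 16.8 kcal/mol in the gas phase.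

In the conductor-like model acetonitrile lowers the barrier by 4.7 kcal/mol and toluene lowers it by 2.5 kcal/mol. In SMD acetonitrile lowers the barrier by 5.0 kcal/mol and toluene lowers it by 2.4 kcal/mol. The conductor-like model and SMD lie within 0.5 kcal/mol of each other in the barrier, for each solvent.

By charge is meant the IAO charge. The labelled atoms are the carbons C3, C6, C1 and C7, and at them C3-C1 and C6-C7 form and C3-C6 and C7-C1 each drop to a single bond. At the transition state the labelled atoms bear 0.16 e less charge, signs aside, than at the reactant end of the path. Take 100 steps computed alike whose labelled atoms bear over 0.10 e less charge, signs aside, at the transition state: acetonitrile in the conductor-like model lowers the barrier in 31 of them, leaves it about the same in 35 and raises it in 34; this step is among the 31 with the lower barrier; in SMD acetonitrile lowers this step's barrier.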